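`CN(C)C(=O)[C@@H:1]1[CH2:2][CH2:7][C:8]1=O`

Start with the groups, class. A dimethylamide group sits on C1, and C1 is bonded to the ketone carbon C8, while C2 and C7 are methylene carbons. All four carbons belong to a four-membered ring as drawn. Here is the step: `CN(C)C(=O)[C@@H:1]1[CH2:2][CH2:7][C:8]1=O>>CN(C)C(=O)[CH:1]=[CH2:2].O=[C:8]=[CH2:7]`.

Read the two sides against each other. What has to change? Two ring bonds break, C7-C2 and C1-C8. C7-C8 rises to a double bond, and C2-C1 rises to a double bond as well.

As drawn, from left to right, this step is a [2+2] cycloreversion of a cyclobutanone to a ketene and an alkene.

Where do your structures come from? The saddle point and the minima on both sides were optimised at B3LYP-D3(BJ)/def2-SVP in gas phase, and every other level you meet today is a single point on those structures. So what is open? How high is the barrier at the level of the optimisation, what does each other level give for this saddle point, and how far does each of those numbers lie from the first one?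

Energies are given in electronic energy at B3LYP-D3(BJ)/def2-SVP in the gas phase, unless something else is named, and a barrier is counted from the reactant at its lowest located minimum. The saddle point of this step has a barrier in electronic energy above the reactant at its lowest located minimum at B3LYP-D3(BJ)/def2-SVP in the gas phase that comes to 50.3 kcal/mol.

Now keep the name of the functional and swap the basis set: what do you get? Single points on the same structures give a barrier in electronic energy above the reactant at its lowest located minimum at B3LYP-D3(BJ)/6-31G(d)//B3LYP-D3(BJ)/def2-SVP in the gas phase that comes to 49.9 kcal/mol. And with a different functional and a different basis set? The saddle point then shows a barrier in electronic energy above the reactant at its lowest located minimum at PBE0-D3(BJ)/def2-TZVP//B3LYP-D3(BJ)/def2-SVP in the gas phase that comes to 52.2 kcal/mol.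

Now turn to the two ends of the arrow: the ring on the left, and on the right `C=CC(=O)N(C)C` and `C=C=O`. What separates them in energy? The calculation finds a reaction energy of 30.5 kcal/mol in electronic energy between the separate, relaxed molecules of the two sides at B3LYP-D3(BJ)/def2-SVP in the gas phase. Taking the levels in the same sequence, you next read a reaction energy of 31.7 kcal/mol in electronic energy between the separate, relaxed molecules of the two sides at B3LYP-D3(BJ)/6-31G(d)//B3LYP-D3(BJ)/def2-SVP in the gas phase. The third level brings a reaction energy of 33.2 kcal/mol in electronic energy between the separate, relaxed molecules of the two sides at PBE0-D3(BJ)/def2-TZVP//B3LYP-D3(BJ)/def2-SVP in the gas phase.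

Now come the shifts of the barrier, each taken against the level of the optimisation. Begin with the swap of the basis set. In electronic energy in the gas phase, the change from B3LYP-D3(BJ)/def2-SVP to B3LYP-D3(BJ)/6-31G(d)//B3LYP-D3(BJ)/def2-SVP moves the barrier, counted from the reactant at its lowest located minimum, by 0.4 kcal/mol, which counts as about the same. Then take the remaining single point. In electronic energy in the gas phase, the change from B3LYP-D3(BJ)/def2-SVP to PBE0-D3(BJ)/def2-TZVP//B3LYP-D3(BJ)/def2-SVP raises the barrier, counted from the reactant at its lowest located minimum, by 1.9 kcal/mol.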